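`C[C:5](C)=[CH2:9].C[C:1](N)=[O:3]`

The bonds to make and to change are C1-C5, O3-C9, C5-C9 and C1-O3, in this reaction: `C[C:5](C)=[CH2:9].C[C:1](N)=[O:3]>>C[C:1]1(N)[O:3][CH2:9][C:5]1(C)C`. A class here gathers steps in which the same bonds change; in this step a carbon-carbon bond forms, a carbon-oxygen bond forms, a carbon-carbon double bond becomes a single bond and a carbon-oxygen double bond becomes a single bond; its fellow members are steps that start from two molecules, from a public data set, recomputed here. Of a structure only the changing bonds, and which of them have an atom in common, decide on membership; 10 non-hydrogen atoms is the largest member's size.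

One molecule, `[CH2:9]=[C:5](C)C`, is isobutene. Its double bond runs between C5, which carries two methyl groups and no hydrogen, and C9, a methylene end with two hydrogens. The other molecule, `C[C:1](N)=[O:3]`, is acetamide. C1 is its carbonyl carbon: it carries a methyl group and an amino group and is double-bonded to O3. As drawn, C1 and C5 each have three non-hydrogen neighbours, while C9 and O3 each have one.

The two molecules are joined at both ends of each double bond. C1-C5 forms, linking the carbonyl carbon to the alkene carbon with the two methyl groups. O3-C9 forms, linking the carbonyl oxygen to the methylene end. C5-C9 drops to a single bond, and C1-O3 drops to a single bond. The product, `C[C:5]1(C)[CH2:9][O:3][C:1]1(C)N`, is an oxetane, with a new four-membered ring of one oxygen and three carbons. C1 is now a ring carbon bearing the methyl and amino groups, and C5 is a ring carbon bearing two methyl groups.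

Electronic energies in the gas phase, barriers from the separated molecules; both levels on geometries from B3LYP-D3(BJ)/def2-SVP. At B3LYP-D3(BJ)/def2-SVP this step's barrier is 61.8 kcal/mol, at ωB97M-V/def2-TZVP 65.3 kcal/mol: a move by +3.5 kcal/mol. For that change the class's median is +1.0 kcal/mol over 193 steps computed alike; eight of ten lie between -0.5 kcal/mol and +3.1 kcal/mol; this step lies over the upper end of that span. The class's median move, +1.0 kcal/mol, is smaller than the allowance, so it is the allowance that counts; what carries over to a next step computed alike is the barrier at B3LYP-D3(BJ)/def2-SVP plus the class's median, with an allowance of 2.1 kcal/mol, as an estimate of the barrier at ωB97M-V/def2-TZVP: of the steps counted, eight of ten or more bear that out. Left as it stands, this step's 61.8 kcal/mol at B3LYP-D3(BJ)/def2-SVP lies 3.5 kcal/mol from its barrier at ωB97M-V/def2-TZVP; once the median is added the distance is 2.5 kcal/mol (the sum: 62.8 kcal/mol): outside the allowance. The 193 steps counted include this step.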